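Read the bonds to be made and broken off the atom labels in `CC(=O)O[C:3]([CH:4]=[CH2:6])=[CH2:8].O=[N+]([O-])[CH:5]=[CH2:1]>>CC(=O)O[C:3]1=[CH:4][CH2:6][C@@H:5]([N+](=O)[O-])[CH2:1][CH2:8]1`. The step drawn here, read from left to right, is a Diels-Alder reaction. C6-C5 and C8-C1 are the two bonds that form, and both join carbon to carbon. The other labelled bonds stay in place and change their order: C6-C4, C3-C8 and C5-C1 each drop to a single bond, and C4-C3 rises to a double bond.

The diene is `[CH2:6]=[CH:4][C:3](=[CH2:8])OC(C)=O`, a chain of four carbons running C8, C3, C4, C6, with the double bonds C3-C8 and C6-C4 at its two ends. C8 and C6 are methylene ends. C3, an inner carbon of the chain, carries an acetoxy group through its oxygen, and C4, the other inner carbon, carries one hydrogen. The partner is `[CH2:1]=[CH:5][N+](=O)[O-]`, two carbons joined by the double bond C5-C1. C5 bears the nitro group and one hydrogen, and C1 is a plain methylene end. The nitro group is drawn with a positive nitrogen and a negative oxygen, and the molecule carries no net charge.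

The labels pair the ends: C6 meets the nitro-bearing C5, and C8, the neighbour of the acetoxy carbon C3, meets the methylene end C1. The product, `CC(=O)O[C:3]1=[CH:4][CH2:6][C@@H:5]([N+](=O)[O-])[CH2:1][CH2:8]1`, has a new ring of six carbons. Its one ring double bond is C4-C3, with the acetoxy group on C3. C5 now bears the nitro group, one hydrogen and a drawn configuration, and two ring atoms stand between C3 and C5 on either side.

Both barriers are electronic energies in the gas phase, counted from the separated molecules, on geometries from B3LYP-D3(BJ)/def2-SVP. From B3LYP-D3(BJ)/def2-SVP to ωB97M-V/def2-TZVP this step's barrier goes from 6.2 kcal/mol to 12.7 kcal/mol: by +6.5 kcal/mol. The class's own record, 3,831 steps computed alike: a median move of +6.7 kcal/mol, eight of ten from +4.2 kcal/mol to +8.0 kcal/mol: this step lies inside that span. Add the class's median to a barrier at B3LYP-D3(BJ)/def2-SVP: in eight of ten or more of these steps the sum lay within 2.5 kcal/mol of the barrier at ωB97M-V/def2-TZVP; on a next step of the class allow for as much. For this step the sum is 12.9 kcal/mol and the barrier at ωB97M-V/def2-TZVP 12.7 kcal/mol: 0.2 kcal/mol apart, within the allowance.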